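Two bonds have to be made, and none has to be broken, in `O=c1o[cH:5][cH:4][cH:3][c:9]1C(F)(F)F.C[C:7]#[CH:6]>>C[C:7]1=[CH:6][C@@:9]2(C(F)(F)F)C(=O)O[C@@H:5]1[CH:4]=[CH:3]2`: C9-C6 and C5-C7 are the new bonds. The six-membered pyrone ring consists of the carbonyl carbon, the ring oxygen, C5, C4, C3 and C9. C9 carries the trifluoromethyl group and is bonded to the carbonyl carbon, while C5 is bonded to the ring oxygen. In the alkyne, C6 carries the hydrogen and C7 the methyl group. Within the ring, C3-C4 rises to a double bond, while C9-C3 and C4-C5 drop to single bonds. The alkyne link C6-C7 goes from a triple bond to a double bond.

The step drawn here, read from left to right, is a Diels-Alder reaction of a 2-pyrone with an alkyne.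

How high is the barrier of this step, and which number does that word mean? How far does the number move from one kind of energy to the next, and how far from one level of theory to another? Where does the step end?

The setting, unless another is named: electronic energy, ωB97M-V/def2-TZVP//B3LYP-D3(BJ)/def2-SVP, the gas phase; a barrier is measured from the separated molecules. The calculation places the saddle point at a barrier of 23.6 kcal/mol in electronic energy above the separated molecules at ωB97M-V/def2-TZVP//B3LYP-D3(BJ)/def2-SVP in the gas phase.

Zero-point energy is the vibrational energy that a molecule retains even at the lowest point of its potential energy surface. With this term included, the step has a barrier of 24.6 kcal/mol in electronic energy with zero-point energy above the separated molecules at ωB97M-V/def2-TZVP//B3LYP-D3(BJ)/def2-SVP in the gas phase. Enthalpy comes next, with a barrier of 23.9 kcal/mol in enthalpy above the separated molecules at ωB97M-V/def2-TZVP//B3LYP-D3(BJ)/def2-SVP in the gas phase. For the same change of kind on the geometry's own level, the barrier, counted from the separated molecules, moves by 0.3 kcal/mol, which counts as about the same, when enthalpy takes the place of electronic energy at B3LYP-D3(BJ)/def2-SVP in the gas phase.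

Free energy brings in the treatment of low modes and the standard state. The harmonic treatment gives a barrier of 36.7 kcal/mol in free energy (harmonic, 1 atm) above the separated molecules at ωB97M-V/def2-TZVP//B3LYP-D3(BJ)/def2-SVP in the gas phase. On the geometry's own level, the barrier, counted from the separated molecules, rises by 13.1 kcal/mol when free energy (harmonic, 1 atm) takes the place of electronic energy at B3LYP-D3(BJ)/def2-SVP in the gas phase. The treatment of the low modes is the next thing to vary, and it gives a barrier of 36.8 kcal/mol in free energy (low modes after Grimme, 1 atm) above the separated molecules at ωB97M-V/def2-TZVP//B3LYP-D3(BJ)/def2-SVP in the gas phase. The standard state comes into play in the harmonic figure, which becomes a barrier of 34.8 kcal/mol in free energy (harmonic, 1 M) above the separated molecules at ωB97M-V/def2-TZVP//B3LYP-D3(BJ)/def2-SVP in the gas phase. Both choices at once give a barrier of 34.9 kcal/mol in free energy (low modes after Grimme, 1 M) above the separated molecules at ωB97M-V/def2-TZVP//B3LYP-D3(BJ)/def2-SVP in the gas phase.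

What happens when the structures stay and the method of the energy is exchanged? Across the levels, one set of structures, the saddle point and the minima on both sides as optimised at B3LYP-D3(BJ)/def2-SVP, gives a barrier in electronic energy above the separated molecules in the gas phase of 19.3 kcal/mol at B3LYP-D3(BJ)/def2-SVP, 27.0 kcal/mol at B3LYP/6-31G(d), 20.1 kcal/mol at M06-2X/6-31G(d), 16.8 kcal/mol at PBE0-D3(BJ)/def2-SVP and 23.6 kcal/mol at ωB97M-V/def2-TZVP. Each of the other levels can then be set against the level of the geometries. For the smaller basis on the hybrid functional, going from B3LYP-D3(BJ)/def2-SVP to B3LYP/6-31G(d)//B3LYP-D3(BJ)/def2-SVP, in electronic energy in the gas phase, raises the barrier, counted from the separated molecules, by 7.7 kcal/mol (this shift includes the effect of dropping the dispersion correction). The second comparison runs the same way: going from B3LYP-D3(BJ)/def2-SVP to M06-2X/6-31G(d)//B3LYP-D3(BJ)/def2-SVP, in electronic energy in the gas phase, moves the barrier, counted from the separated molecules, by 0.8 kcal/mol, which counts as about the same. In the third comparison, going from B3LYP-D3(BJ)/def2-SVP to PBE0-D3(BJ)/def2-SVP//B3LYP-D3(BJ)/def2-SVP, in electronic energy in the gas phase, lowers the barrier, counted from the separated molecules, by 2.5 kcal/mol.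

The step leads to `C[C:7]1=[CH:6][C@:9]2(C(F)(F)F)[CH:3]=[CH:4][C@H:5]1OC2=O`, with C9 and C5 as bridgeheads and the trifluoromethyl group still on C9. The step shows a -31.1 kcal/mol reaction energy in electronic energy between the minima at the two ends of the path at B3LYP-D3(BJ)/def2-SVP in the gas phase. The path has a -35.2 kcal/mol reaction energy in electronic energy between the minima at the two ends of the path at ωB97M-V/def2-TZVP//B3LYP-D3(BJ)/def2-SVP in the gas phase.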